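`Cc1nns[c:4]1[C:6](=[O:1])[NH:2][c:5]1nc2cc(-c3ccccn3)ccc2o1`, molecule A: begin at the pyridine ring on the far end, cross the fused benzoxazole to its carbon C5, and step onto N2, which carries H2 and is bonded to C6. That carbon holds O1 and C4, a member of a thiadiazole ring with a methyl group. Now `C[C:13](C)(C)[CH2:8][C:9]([NH:7][c:10]1ccc(CNc2nccs2)cc1)=[O:11]`, molecule B: begin at the thiazole ring, follow its amine nitrogen and a methylene link into the benzene ring, leave that ring at C10, and land on N7, which carries H7 and is bonded to C9. That carbon holds O11 and C8, a methylene attached to the tert-butyl group built on C13.

You asked how these amides turn. The step, each time, is a turn about the bond from carbon to nitrogen in an N-aryl amide. Both axes join a carbonyl carbon to a nitrogen bearing a hydrogen and an aromatic ring carbon. They part ways at each end of the bond: C6 has a ring carbon where C9 has a methylene, and N2 holds a benzoxazole carbon, set between ring nitrogen and ring oxygen, where N7 holds a benzene carbon. These molecules differ in more than the groups next to the axis. The far ends carry a pyridine in molecule A and an aminothiazole in molecule B. Both energies and geometries were obtained with OrbMol v2, a neural network potential.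

Take molecule A first. The side of O1 of molecule A is held by H2 in the first minimum and by C5 in the second minimum. At the saddle point C6-N2 of molecule A comes to 1.46 Å; it is 1.39 Å in the first minimum and 1.39 Å in the second minimum. C4-C6 of molecule A turns as well on the way. Energies are gas-phase electronic energy, measured from the starting minimum. The step passes through a saddle point 8.2 kcal/mol above the start for molecule A. A single starting conformer stands behind each barrier. The step of molecule A ends 1.2 kcal/mol above its start.

Turn now to molecule B, beginning with the atoms on N7. In the first minimum C10 of molecule B stands on the side of O11, and in the second minimum H7 does. The torsion O11-C9-N7-H7 of molecule B goes from about 180° in the first minimum to 69° at the saddle point and to about 5° in the second minimum. In the first minimum the dihedral angle O11-C9-N7-C10 of molecule B is about 0°, at the transition state -60°, in the second minimum about 175°. At the transition state C10 and H7 of molecule B straddle the carbonyl plane and lean toward O11. At the saddle point the sum of the three bond angles at N7 of molecule B comes to about 340°; it is 360° in the first minimum and 360° in the second minimum. Next come the bonds at the carbonyl carbon. C9-N7 of molecule B moves from 1.37 Å through 1.45 Å in the transition structure to 1.37 Å. C9-C8 of molecule B goes from 1.52 Å in the first minimum to 1.50 Å at the transition state and to 1.51 Å in the second minimum. C9-O11 of molecule B moves from 1.22 Å through 1.20 Å at the saddle point to 1.22 Å. Then look outward along both arms. The torsion C13-C8-C9-O11 of molecule B moves from about 75° through 2° at the saddle point to about 55°. C8-C9 of molecule B turns as well on the way. The group joined through N7-C10 of molecule B turns as well. That group is the benzene ring with its thiazole tail. The potential stands in for ωB97M-V in def2-TZVPD. Molecule B goes on the same energy scale as molecule A. Its path crosses a climb of 16.2 kcal/mol to the saddle point for molecule B and leaves a return barrier of molecule B of 12.8 kcal/mol. The end of molecule B lies 3.4 kcal/mol above the start. Each molecule has one computed saddle point here, and more may exist. Read the axes against each other now: thiadiazole and benzoxazole flank the bond in molecule A, methylene and benzene in molecule B. From molecule A to molecule B the barrier goes up by 8.0 kcal/mol.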